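What did the forecaster have to go on, and what was missing? It had the two drawn molecules, the list of bonds that change, and the method. It had no energy, no length and no bond order from any calculation. To fix the names, partner A is `[H]/[N:8]=[C:3]([NH2:6])/C=N/[H]`, which bears C3, N6, H8 and N8, and partner B is `[CH2:4]=[C:9]=[O:5]`, which bears C4, O5 and C9.

The drawings alone already say what must happen. C9-N6 forms and C4-H8 forms. H8-N8 breaks and N6-C3 breaks. The amino group and one hydrogen leave partner A and end up on partner B. What remains of partner A carries a cyano group, and partner B becomes an amide. Six of the named atoms, N6, C9, C4, H8, N8 and C3, can be joined into a ring, and O5 stands outside it.

How would one get from there to a barrier? The forecaster pictured a single group transfer around that ring, with the amino nitrogen attacking the central carbon of partner B. It reasoned that such an attack alone should be easy. It argued that cleaving the conjugated bond of the amino group in the same step would make the climb costlier than a simple amine addition. For the hydrogen, the forecaster expected a transfer about midway, with the new bond to carbon still long, since it thought that this bond would form somewhat later than the nitrogen attack. The bond N6-C3 should, in the forecaster's view, be clearly stretched yet unbroken, because it thought that the cyano group would only develop once the new bond to C9 was in place. The forecaster judged that the strong driving force would be tempered by the cost of the cleavage, so that the transition state should lie midway along the path.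

What has to be known first is where the hydrogen sits at the saddle point. The optimised structure has C4-H8 measuring 1.47 Å at the transition state, with H8-N8 measuring 1.29 Å. On that carbon-hydrogen distance, the forecast of 1.45 Å for C4-H8 came out 0.02 Å too short, which counts as a hit.

How long is the departing bond of the amino group? It starts as N6-C3 measuring 1.37 Å at the reactant end of the path, and the saddle point shows N6-C3 measuring 1.66 Å at the transition state. The forecast of 1.80 Å for N6-C3 came out 0.14 Å too long, which counts as a hit.

Lengths say where the atoms are; how far has each bond changed? A convention is needed here: by bond order is meant the Wiberg bond order in the IAO basis, by charge the IAO charge, at B3LYP-D3(BJ)/def2-SVP. Among the new bonds, the bond order of C9-N6 at the transition state, 0.83, is larger than that of C4-H8, 0.39. In terms of progress, C9-N6 stands at 67% of its change in bond order at the transition state, while C4-H8 stands at 42% of its change in bond order. For the two breaking bonds, H8-N8 stands at 48% of its change in bond order and N6-C3 stands at 42% of its change in bond order. Over the whole set, the four forming and breaking bonds have made 50% of their change in bond order on average. Regarding the place of the saddle point on the path, the blind forecast that the transition state would be central holds: the transition state is central.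

Does the hydrogen leave one atom as it reaches the other? The computed path says that along the path H8-N8 and C4-H8 change together, and the path has a single stage.

How high is the climb, and counted from where? The convention comes before the number: what follows is electronic energy at ωB97M-V/def2-TZVP on geometries from B3LYP-D3(BJ)/def2-SVP in the gas phase wherever nothing else is named, with each barrier counted from the complex of the two partners. The end of the path lies at a -21.5 kcal/mol reaction energy in electronic energy between the minima at the two ends of the path at ωB97M-V/def2-TZVP//B3LYP-D3(BJ)/def2-SVP in the gas phase. The calculation finds a 33.7 kcal/mol barrier in electronic energy above the complex of the two partners at ωB97M-V/def2-TZVP//B3LYP-D3(BJ)/def2-SVP in the gas phase. Against that figure, the blind forecast of 28.0 kcal/mol for the barrier in electronic energy above the complex of the two partners at ωB97M-V/def2-TZVP//B3LYP-D3(BJ)/def2-SVP in the gas phase came out 5.7 kcal/mol too low.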